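`O=[C:4]=[CH:5]Br.Fc1cc(F)cc([CH:7]=[O:9])c1>>O=[C:4]1[C@@H:5](Br)[C@H:7](c2cc(F)cc(F)c2)[O:9]1`

`O=[C:4]=[CH:5]Br.COC(OC)[CH:7]=[O:9]>>COC(OC)[C@H:7]1[C@H:5](Br)[C:4](=O)[O:9]1`

The pair shown is made of two reactions of a single class: each time, from left to right as drawn, a [2+2] cycloaddition of a ketene with a carbonyl compound to a beta-lactone.

One thing differs between the two: the group on C7. The 3,5-difluorophenyl member has a phenyl ring there, the dimethoxymethyl member a carbon carrying two methoxy groups and a hydrogen. Left-hand side, in both: the ketene, with bromine and hydrogen on C5 and an oxygen on C4, plus an aldehyde whose carbonyl is C7 double-bonded to O9. Right-hand side: one molecule, a beta-lactone with bromine on its four-membered ring. Going round that ring: C4, C5, C7, O9, and back to C4. New on the right-hand side: C5-C7 forms, and C4-O9 forms. Gone are the double bonds C5-C4 and C7-O9: each drops to a single bond. The varied group sits directly on C7, one of the atoms whose bonds change, on both sides of the arrow. On the left C7 is the aldehyde carbon; on the right it is a ring carbon between C5 and O9. In the 3,5-difluorophenyl member the fluorines sit on the phenyl ring, each two ring positions from the carbon bound to C7.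

Gas phase and electronic energy are common to the four reaction energies; either member's reaction energy is a difference between the separate, relaxed molecules of the two sides: right-hand side less left-hand side; the four numbers rest on the structures optimised at B3LYP-D3(BJ)/def2-SVP; which member has the lower, that is the more negative, reaction energy is said only for differences above 1.0 kcal/mol.

The 3,5-difluorophenyl member has a reaction energy of -32.0 kcal/mol at B3LYP-D3(BJ)/def2-SVP, the dimethoxymethyl member one of -41.2 kcal/mol; the two differ by 9.2 kcal/mol, with the dimethoxymethyl member the lower.

For the reaction energy at B3LYP-D3(BJ)/def2-TZVP the calculation returns -26.9 kcal/mol for the 3,5-difluorophenyl member and -34.5 kcal/mol for the dimethoxymethyl member: the dimethoxymethyl member is lower in reaction energy by 7.6 kcal/mol.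

The difference, the dimethoxymethyl member's reaction energy less the 3,5-difluorophenyl member's, is itself a reaction energy: that of a formal exchange, the dimethoxymethyl member's reaction run forwards and the 3,5-difluorophenyl member's run backwards.

The step from B3LYP-D3(BJ)/def2-SVP to B3LYP-D3(BJ)/def2-TZVP changes the reaction energy of the 3,5-difluorophenyl member by +5.1 kcal/mol and that of the dimethoxymethyl member by +6.7 kcal/mol; the difference reads -9.2 kcal/mol at B3LYP-D3(BJ)/def2-SVP and -7.6 kcal/mol at B3LYP-D3(BJ)/def2-TZVP and so changes by 1.6 kcal/mol.

For 461 counted pairs from 357 reactions of the class, a reaction energy shifts by 6.2 kcal/mol in the median, a difference by 0.4 kcal/mol (sizes only); eight in ten differences change by 1.1 kcal/mol at most; ranking is possible at B3LYP-D3(BJ)/def2-SVP for 393 pairs: at B3LYP-D3(BJ)/def2-TZVP the ranking comes out the same in 382, opposite in none, too close to call in 11; the pairs counted for the class include this pair.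

For one more pair from the class, the difference at B3LYP-D3(BJ)/def2-SVP is kept as the estimate at B3LYP-D3(BJ)/def2-TZVP, with 1.1 kcal/mol either way covering eight cases out of ten; of the 393 ranked pairs the ranking survives in 382; for a single reaction energy the median shift is 6.2 kcal/mol: at least twice a difference's 0.4 kcal/mol; the accuracy of either level is not what these counts test.

Carried over unchanged, this pair's difference would be off by 1.6 kcal/mol, outside the 1.1 kcal/mol allowed; and the dimethoxymethyl member keeps the lower reaction energy from B3LYP-D3(BJ)/def2-SVP to B3LYP-D3(BJ)/def2-TZVP.

How often such an estimate holds was counted on some computed cases of the class; for further cases it may hold less often.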